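The forecaster reasoned from the drawn step `C[C@@H:5](c1ccc([N+](=O)[O-])cc1)[CH2:1][O:6][CH:2]=[O:8]>>C[C:5](c1ccc([N+](=O)[O-])cc1)=[CH2:1].[O:6]=[CH:2][OH:8]` toward one six-membered cyclic transition state. In the reactant, C5 bears H5, a methyl group, a para-nitrophenyl ring and C1, and C1 bears O6 of the formate group. O6 is joined to C2, and C2 carries the carbonyl oxygen O8. H5-O8 forms while H5-C5 and C1-O6 break; C5-C1 rises to a double bond, O6-C2 rises to a double bond, and C2-O8 drops to a single bond. The step drawn here, read from left to right, is an ester pyrolysis (syn elimination of an acid from a carboxylic or carbonic ester).

The forecaster reasoned that O8 would take H5 from C5 while C1-O6 broke. The forecaster assumed that the aryl ring on C5 would conjugate with the developing double bond. It judged that this conjugation would lower the barrier. The forecaster expected the nitro group to raise the acidity of H5 slightly. It thought that the primary carbon C1 would draw no help from the nitro group. The forecaster expected the cleavage of C1-O6 to be the harder part of the step. The forecaster inferred a barrier lowered by the benzylic activation. The forecaster expected a strongly stretched C1-O6 bond at the transition state. It expected an already short H5-O8 bond, with the hydrogen transfer advanced. The forecaster concluded that the transition state would be central.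

Energy comes next. What follows is electronic energy at PBE0-D3(BJ)/def2-TZVP on geometries from B3LYP-D3(BJ)/def2-SVP in the gas phase, with each barrier counted from the reactant at its lowest located minimum, wherever nothing else is named. The balance between the two sides of the step stands at a 15.2 kcal/mol reaction energy between the separate, relaxed molecules of the two sides, in electronic energy at PBE0-D3(BJ)/def2-TZVP//B3LYP-D3(BJ)/def2-SVP in the gas phase. The surrounding medium enters next. Going from the gas phase to the SMD (solvation model based on density) continuum model of acetonitrile at B3LYP-D3(BJ)/def2-SVP, in electronic energy, moves the barrier, counted from the reactant at its lowest located minimum, by 0.3 kcal/mol: the two values count as about the same. Going from the gas phase to the SMD (solvation model based on density) continuum model of toluene at B3LYP-D3(BJ)/def2-SVP, in electronic energy, moves the barrier, counted from the reactant at its lowest located minimum, by 0.2 kcal/mol: the two values count as about the same. How high is the climb itself? Level after level on the same structures (the saddle point and the minima on both sides, from B3LYP-D3(BJ)/def2-SVP), the barrier in electronic energy above the reactant at its lowest located minimum in the gas phase reads 45.9 kcal/mol at B3LYP-D3(BJ)/def2-SVP, 55.1 kcal/mol at M06-2X/6-31G(d), 51.0 kcal/mol at ωB97M-V/def2-TZVP, 51.1 kcal/mol at ωB97X-D/6-311+G(d,p) and 47.0 kcal/mol at PBE0-D3(BJ)/def2-TZVP. The blind forecast of 39.0 kcal/mol for the barrier in electronic energy above the reactant at its lowest located minimum at PBE0-D3(BJ)/def2-TZVP//B3LYP-D3(BJ)/def2-SVP in the gas phase lies 8.0 kcal/mol under the calculated value.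

The bonds at the top of that climb are the next question. The calculation traces the carbon-oxygen bond through C1-O6 measuring 1.44 Å at the reactant end of the path and then C1-O6 measuring 1.90 Å at the transition state. The forecast of 2.00 Å for C1-O6 is 0.10 Å longer than the calculated value and counts as a hit. On the carbon that gives up the hydrogen, the optimised structures carry H5-C5 measuring 1.10 Å at the reactant end of the path and then H5-C5 measuring 1.36 Å at the transition state. The bond to the receiving oxygen appears as H5-O8 measuring 0.98 Å at the product end of the path, set beside H5-O8 measuring 1.26 Å at the transition state. The forecast of 1.22 Å for H5-O8 is 0.04 Å shorter than the calculated value and counts as a hit. Around the carbon-carbon bond, the calculation has an angle H5-C5-C1-O6 of 11° at the transition state.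

Electron distribution is the next question. The charges are IAO charges and the bond orders are of Wiberg's kind, in the IAO basis, at B3LYP-D3(BJ)/def2-SVP. The three bonds drawn as forming or breaking carry H5-O8 with a bond order of 0.40 at the transition state, H5-C5 with a bond order of 0.40 and C1-O6 with a bond order of 0.45. The framework of the ring carries C5-C1 with a bond order of 1.27, O6-C2 with a bond order of 1.47 and C2-O8 with a bond order of 1.46. The migrating hydrogen passes from H5 with a charge of 0.14 e at the reactant end of the path to H5 with a charge of 0.29 e at the transition state. The ester oxygen passes from O6 with a charge of -0.33 e at the reactant end of the path to O6 with a charge of -0.41 e at the transition state.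

Progress along each bond is the remaining measure. H5-O8 has made 51% of its change in bond order, H5-C5 has made 58% of its change in bond order and C1-O6 has made 51% of its change in bond order. At the transition state, H5-O8 and C1-O6 are about equally far along, and the three forming and breaking bonds have made 53% of their change in bond order on average at the transition state. Along the path the bonds change in one stage. The blind forecast that the transition state would be central holds: the transition state is central.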